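`Clc1ccccc1[N:8]=[N+:5]=[N-:7].C[C:6]([N+](=O)[O-])=[CH2:3]>>C[C@:6]1([N+](=O)[O-])[N:7]=[N:5][N:8](c2ccccc2Cl)[CH2:3]1`

`C[N:8]=[N+:5]=[N-:7].C[C:6]([N+](=O)[O-])=[CH2:3]>>C[N:8]1[N:5]=[N:7][C@:6](C)([N+](=O)[O-])[CH2:3]1`

The two reactions shown share their class: either one, taken from left to right as drawn, is a 1,3-dipolar cycloaddition of an azide to an alkene.

Both the 2-chlorophenyl member and the methyl member have the same alkene on the left-hand side: its methylene end C3 is double-bonded to C6, and C6 carries a nitro group and a methyl group. Beside it on the left-hand side of each member stands an azide, a chain of three nitrogen atoms in the order N8, N5, N7, with a positive formal charge on N5 and a negative one on N7. The right-hand side of each member is one molecule, built around a ring of five atoms that runs N8, N5, N7, C6, C3 and back to N8. Two new bonds close it, N8-C3 and N7-C6; the left-hand side has neither. C3-C6 drops to a single bond, and N8-N5 drops to a single bond; the formal charges on N5 and N7 are gone. The one group that is changed stands on N8: a 2-chlorophenyl group in the 2-chlorophenyl member, a methyl group in the methyl member. On both sides of each reaction this group is bonded directly to N8, an atom whose bonds change: at the end of the azide chain on the left, on a ring nitrogen on the right. In the 2-chlorophenyl member the chlorine lies further off, on the phenyl carbon next to the one bonded to N8.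

The same structures, those optimised at B3LYP-D3(BJ)/def2-SVP, are used at both levels; what is compared throughout is the electronic reaction energy in the gas phase; a difference of 1.0 kcal/mol or less is too close to call; above that, the lower reaction energy is the more negative or less positive one; one definition serves both members: right-hand side less left-hand side, taken between the separate, relaxed molecules of the two sides.

At B3LYP-D3(BJ)/def2-SVP the 2-chlorophenyl member shows a reaction energy of -26.9 kcal/mol, the methyl member one of -28.2 kcal/mol; the methyl member's reaction energy is the lower of the two, by 1.3 kcal/mol.

The 2-chlorophenyl member's reaction energy at B3LYP-D3(BJ)/def2-TZVP amounts to -20.9 kcal/mol, the methyl member's to -21.2 kcal/mol: a difference of 0.3 kcal/mol, too close to call.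

On paper, the methyl member's reaction forwards and the 2-chlorophenyl member's backwards add up to an exchange, whose energy is the methyl member's reaction energy less the 2-chlorophenyl member's.

The 2-chlorophenyl member's reaction energy shifts by +6.0 kcal/mol between B3LYP-D3(BJ)/def2-SVP and B3LYP-D3(BJ)/def2-TZVP; the methyl member's shifts by +7.0 kcal/mol; the difference was -1.3 kcal/mol and becomes -0.3 kcal/mol: a change of 1.0 kcal/mol.

For this class the count runs over 490 pairs, which draw on 505 reactions: 0.4 kcal/mol is the median size of a difference's change, 6.8 kcal/mol that of a reaction energy's shift; in eight pairs out of ten the change is 0.9 kcal/mol or less; for the 350 pairs that can be ranked at B3LYP-D3(BJ)/def2-SVP, the ranking at B3LYP-D3(BJ)/def2-TZVP is the same in 299, reversed in 1 and too close to call in 50; this pair is part of that count.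

In the case of one more pair from this class, estimate the difference at B3LYP-D3(BJ)/def2-TZVP by the one at B3LYP-D3(BJ)/def2-SVP; eight times out of ten the two lie within 0.9 kcal/mol; the lower member stays the lower in 299 of 350 pairs that can be ranked; for a single reaction energy the median shift is 6.8 kcal/mol, two times the difference's 0.4 kcal/mol or more; agreement between the two settings is counted; the accuracy of either level is a separate matter.

Carried over unchanged, this pair's difference would be off by 1.0 kcal/mol, outside the 0.9 kcal/mol allowed; and a ranking is possible at B3LYP-D3(BJ)/def2-SVP (the methyl member lower) but not at B3LYP-D3(BJ)/def2-TZVP.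

How often such an estimate holds was counted on some computed cases of the class; for further cases it may hold less often.

On the same geometries the more reliable ωB97M-V/def2-TZVP gives reaction energies of -31.4 kcal/mol for the 2-chlorophenyl member and -30.8 kcal/mol for the methyl member.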